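`C=C/[CH:3]=[N+:1](/C)[CH2-:8].C[C:4]#[C:5]C(F)(F)F`

Both reactions start from the same molecule, `C=C/[CH:3]=[N+:1](/C)[CH2-:8]`, in which the positively charged N1 carries a methyl group and is bonded to two carbons: C3, which bears a vinyl group, and the formally negative methylene end C8. Both partners of this molecule are alkynes with a methyl group on C4 and a carbon chain substituent on C5. Two bonds form in the same step, C3-C4 and C8-C5, and the atoms C3, N1, C8, C5 and C4 close a five-membered ring in which C4-C5, drawn triple in the alkyne, is drawn double, and N1-C3, drawn double at the start, is drawn single. The first reaction is `C=C/[CH:3]=[N+:1](/C)[CH2-:8].C[C:4]#[C:5]C(F)(F)F>>C=C[C@@H:3]1[N:1](C)[CH2:8][C:5](C(F)(F)F)=[C:4]1C`, and the second is `C=C/[CH:3]=[N+:1](/C)[CH2-:8].C[C:4]#[C:5]CO>>C=C[C@@H:3]1[N:1](C)[CH2:8][C:5](CO)=[C:4]1C`.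

The one change is the group on C5: trifluoromethyl in `C[C:4]#[C:5]C(F)(F)F` and hydroxymethyl in `C[C:4]#[C:5]CO`. C5 gains a bond in the reaction, so the varied group stands directly on a reacting atom. What does this change do to the barrier, and what differs between the two transition states?

For the energies in this comparison, energies are given in electronic energy at ωB97M-V/def2-TZVP//B3LYP-D3(BJ)/def2-SVP in the gas phase and a barrier is counted from the separated molecules, unless something else is named. In the calculation, from the trifluoromethyl member to the hydroxymethyl member the barrier in electronic energy above the separated molecules at ωB97M-V/def2-TZVP//B3LYP-D3(BJ)/def2-SVP in the gas phase goes up by 5.2 kcal/mol, from -4.1 kcal/mol to 1.1 kcal/mol.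

For the transition states, the bond orders are of Wiberg's kind, in the IAO basis and the charges are IAO charges, at B3LYP-D3(BJ)/def2-SVP. Along the path, the transition state is early in both members. The new bond at the carbon carrying the varied group is C8-C5. How far has it come? The share of its change in bond order that C8-C5 has made at the transition state of the hydroxymethyl member, 26%, is larger than that at the transition state of the trifluoromethyl member, 20%. And what of the second new bond, C3-C4, and of the charges on C3 and C8? The two members are about the same in the share of its change in bond order that C3-C4 has made, the charge on C3 and the charge on C8, all at the transition state.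

Where does the step end? Each product keeps the varied group on the ring, as `C=C[C@H]1C(C)=C(C(F)(F)F)CN1C` and `C=C[C@H]1C(C)=C(CO)CN1C` show. For the two sides of the step, the reaction energy in electronic energy between the separate, relaxed molecules of the two sides at ωB97M-V/def2-TZVP//B3LYP-D3(BJ)/def2-SVP in the gas phase for the trifluoromethyl member, -86.6 kcal/mol, is lower than that for the hydroxymethyl member, -82.3 kcal/mol. At the level used for the geometries, the computed comparison reads differently in its numbers: the barrier in electronic energy above the separated molecules at B3LYP-D3(BJ)/def2-SVP in the gas phase for the trifluoromethyl member, -7.0 kcal/mol, is lower than that for the hydroxymethyl member, -1.4 kcal/mol.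

Back at the transition state, the two alkyne carbons remain. On the carbon bearing the varied group, the charge on C5 at the transition state of the hydroxymethyl member, -0.12 e, is more positive than that at the transition state of the trifluoromethyl member, -0.17 e. On its ring neighbour, the charge on C4 at the transition state of the trifluoromethyl member, -0.01 e, is more positive than that at the transition state of the hydroxymethyl member, -0.08 e.

Does the charge on C4 at the transition state go along with the barrier here?

In this pair the lower barrier in electronic energy above the separated molecules at ωB97M-V/def2-TZVP//B3LYP-D3(BJ)/def2-SVP in the gas phase goes with the less negative charge on C4 at the transition state.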